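`O=[C:7]1[C@@H:8]2[C@@H](c3ncco3)C[C@@H:5]([CH:1]=[CH:9]2)[O:6]1`

Take nothing on trust and begin with the drawing. C7 is the carbonyl carbon of a lactone, bonded to O6 and to C8. O6 in turn is bonded to C5. C5 and C8 are each bonded to one end of the alkene, C5 to C1 and C8 to C9. A methylene group stands next to C5, and next to C8 stands the carbon that carries the oxazole ring. The whole step, as drawn, is `O=[C:7]1[C@@H:8]2[C@@H](c3ncco3)C[C@@H:5]([CH:1]=[CH:9]2)[O:6]1>>O=[C:7]=[O:6].c1coc([C@H]2C[CH:5]=[CH:1][CH:9]=[CH:8]2)n1`.

As drawn, from left to right, this step is a retro-Diels-Alder loss of carbon dioxide from the bicyclic adduct of a 2-pyrone and an alkene.

Which bonds must go? C5-O6 breaks and C8-C7 breaks. In the drawn products C1-C5 and C8-C9 rise to double bonds, C9-C1 drops to a single bond, and O6-C7 rises to a double bond in carbon dioxide.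

What could be expected from the structures alone, and on what grounds? The forecaster reasoned that the carbon-oxygen bond C5-O6 was the weaker and more polar one. C5 would acquire allylic character, which should lower the cost of stretching that bond. Stretching C8-C7 early would place negative charge on a carbon of the leaving fragment, so that bond should lag. The forecaster concluded that a single transition state would appear in one stage, with C5-O6 further along than C8-C7. The forecaster argued that the payoff of forming carbon dioxide would come only once both fragments had separated, so the saddle point should sit roughly midway. The forecaster guessed a figure for the barrier as well.

Now for the test of all this. For what follows, the level is B3LYP-D3(BJ)/def2-SVP in the gas phase, the energies are given in electronic energy and a barrier is counted from the minimum at the reactant end of the path, unless something else is named. The charges are IAO charges and the bond orders are of Wiberg's kind, in the IAO basis.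

How many stages does the path have? The blind forecast that the path would run in one stage holds: the path runs in one stage.

Where do C8-C7 and C5-O6 stand on the way up? 24% of the way along the stretch of the path in which the bonds change, the electronic energy at B3LYP-D3(BJ)/def2-SVP in the gas phase lies 21.5 kcal/mol above the minimum at the reactant end of the path; C8-C7 measures 1.57 Å (bond order 0.87), C5-O6 measures 1.91 Å (0.62).

Which of the two bonds moves sooner? The blind forecast that C5-O6 would change before C8-C7 along the path holds: along the path C8-C7 lags behind C5-O6. C5-O6 is half changed at 38% of the stretch of the path in which the bonds change; C8-C7 is half changed at 61% of that stretch.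

Where does the transition state lie? The transition state is reached at 53% of that stretch. At the transition state, C5-O6 is further along than C8-C7.

How far have the two breaking bonds come by then? The blind forecast that the transition state would be central holds: the two breaking bonds have made 54% of their change in bond order at the transition state, on average: by that measure (under 40% early, over 60% late) it is central; where it lies on the way, in per cent of the stretch, is another measure.

How high is the saddle? The calculation yields a 38.4 kcal/mol barrier at ωB97M-V/def2-TZVP//B3LYP-D3(BJ)/def2-SVP in the gas phase, in electronic energy, above the minimum at the reactant end of the path. Beside it stands a 31.4 kcal/mol barrier at B3LYP-D3(BJ)/def2-SVP in the gas phase, in electronic energy, above the minimum at the reactant end of the path. The blind forecast of 31.0 kcal/mol for the barrier in electronic energy above the minimum at the reactant end of the path at B3LYP-D3(BJ)/def2-SVP in the gas phase turned out 0.4 kcal/mol too low, which counts as a hit.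

What remains of C8-C7 and C5-O6 beyond the saddle? 96% of the way along the stretch of the path in which the bonds change, the electronic energy at B3LYP-D3(BJ)/def2-SVP in the gas phase lies 13.3 kcal/mol above the minimum at the reactant end of the path; C8-C7 measures 2.32 Å (bond order 0.10), C5-O6 measures 2.52 Å (0.02). At 96% of that stretch the path is not yet at its end: the energy there lies 19.6 kcal/mol above the minimum at the product end of the path. The step carries a reaction energy of -6.3 kcal/mol at B3LYP-D3(BJ)/def2-SVP in the gas phase, in electronic energy, between the minima at the two ends of the path.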